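`[CH:5]#[N+:1][NH-:8].CO/[CH:9]=[CH:7]/[N+](=O)[O-]`

Start with the bonds, and name them by their labels. C5-C7 forms and N8-C9 forms; these are the two new bonds. On the one side you have `[CH:5]#[N+:1][NH-:8]`, a chain of three heavy atoms with C5 and N8 at its ends and N1 between them. On the other side you have `CO/[CH:9]=[CH:7]/[N+](=O)[O-]`, where C9 bears the methoxy group and C7 bears the nitro group. Join the ends and you get `CO[C@H:9]1[NH:8][N:1]=[CH:5][C@@H:7]1[N+](=O)[O-]`. C7-C9 drops to a single bond, and C5-N1 drops from a triple to a double bond. At the saddle point the reacting atoms form a ring of five atoms.

Now, how high is the saddle point? And is there one number for that height, or several? Before you read any energy you need to know its convention: unless something else is named, an energy here is an electronic energy at ωB97M-V/def2-TZVP on geometries from B3LYP-D3(BJ)/def2-SVP in the gas phase, and a barrier is counted from the separated molecules.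

In that convention the calculation gives a 5.5 kcal/mol barrier in electronic energy above the separated molecules at ωB97M-V/def2-TZVP//B3LYP-D3(BJ)/def2-SVP in the gas phase. This is the bare electronic number, and every other kind starts from it.

What does the zero-point energy do to it? As for that correction, going from electronic energy to electronic energy with zero-point energy at B3LYP-D3(BJ)/def2-SVP in the gas phase moves the barrier, counted from the separated molecules, by 0.9 kcal/mol, which counts as about the same. With it the step has a 6.4 kcal/mol barrier in electronic energy with zero-point energy above the separated molecules at ωB97M-V/def2-TZVP//B3LYP-D3(BJ)/def2-SVP in the gas phase.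

Next, the enthalpy. Here going from electronic energy to enthalpy at B3LYP-D3(BJ)/def2-SVP in the gas phase moves the barrier, counted from the separated molecules, by 0.4 kcal/mol, which counts as about the same. The computed result is a 5.9 kcal/mol barrier in enthalpy above the separated molecules at ωB97M-V/def2-TZVP//B3LYP-D3(BJ)/def2-SVP in the gas phase.

Then comes the free energy. What is the free energy of activation? It is the difference in Gibbs energy between the transition state and the chosen starting point, the quantity that enters the rate constant in transition state theory. For this step, going from electronic energy to free energy (harmonic, 1 atm) at B3LYP-D3(BJ)/def2-SVP in the gas phase raises the barrier, counted from the separated molecules, by 12.4 kcal/mol. You then read a 17.9 kcal/mol barrier in free energy (harmonic, 1 atm) above the separated molecules at ωB97M-V/def2-TZVP//B3LYP-D3(BJ)/def2-SVP in the gas phase.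

Does the treatment of the low modes matter? With that treatment changed, going from electronic energy to free energy (low modes after Grimme, 1 atm) at B3LYP-D3(BJ)/def2-SVP in the gas phase raises the barrier, counted from the separated molecules, by 12.7 kcal/mol. The same saddle point now stands as an 18.3 kcal/mol barrier in free energy (low modes after Grimme, 1 atm) above the separated molecules at ωB97M-V/def2-TZVP//B3LYP-D3(BJ)/def2-SVP in the gas phase.

One choice is left, the standard state. In the harmonic treatment the calculation finds a 16.0 kcal/mol barrier in free energy (harmonic, 1 M) above the separated molecules at ωB97M-V/def2-TZVP//B3LYP-D3(BJ)/def2-SVP in the gas phase. With the low modes handled after Grimme, you get a 16.4 kcal/mol barrier in free energy (low modes after Grimme, 1 M) above the separated molecules at ωB97M-V/def2-TZVP//B3LYP-D3(BJ)/def2-SVP in the gas phase.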